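In `N#Cc1cccc([C@H:6]2[CH2:5][C@@H:8]3[CH:2]=[CH:9][C@H:7]2[CH:3]=[CH:4]3)c1`, C6 carries a benzene ring with a cyano group at its meta position, and its neighbour C5 is a methylene end. C5, C7 and C8 carry hydrogen alone. Three two-carbon links join C7 and C8. One of them is C6-C5; the other two, C2-C9 and C3-C4, are drawn double. The step as drawn is `N#Cc1cccc([C@H:6]2[CH2:5][C@@H:8]3[CH:2]=[CH:9][C@H:7]2[CH:3]=[CH:4]3)c1>>N#Cc1cccc([CH:6]=[CH2:5])c1.[cH:8]1[cH:2][cH:9][cH:7][cH:3][cH:4]1`. Two bonds break, C8-C5 and C7-C6. C6-C5 rises to a double bond, and the ring with the cyano group stays on C6. The atoms C8, C2, C9, C7, C3 and C4 remain as a six-membered ring, the ring of benzene. The step drawn here, read from left to right, is a retro-Diels-Alder loss of an alkene from a bicyclooctadiene to an arene.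

The saddle point and the minima on both sides were optimised at B3LYP-D3(BJ)/def2-SVP in the gas phase. Every other level here is a single point on those structures. What does each of these levels do to the barrier of this one saddle point? How high is the barrier at each of them, and what reaction energy goes with each? Throughout, energies are given in electronic energy at B3LYP-D3(BJ)/def2-SVP in the gas phase and a barrier is counted from the reactant at its lowest located minimum, unless something else is named.

The first single point keeps the functional and changes the basis set: from B3LYP-D3(BJ)/def2-SVP to B3LYP-D3(BJ)/def2-TZVP//B3LYP-D3(BJ)/def2-SVP the barrier, counted from the reactant at its lowest located minimum, falls by 2.2 kcal/mol; both barriers are in electronic energy in the gas phase. The next two carry a second functional, each with a basis set of its own. With the first of this pair, from B3LYP-D3(BJ)/def2-SVP to M06-2X/6-311+G(d,p)//B3LYP-D3(BJ)/def2-SVP the barrier, counted from the reactant at its lowest located minimum, rises by 5.0 kcal/mol; both barriers are in electronic energy in the gas phase. With the other, from B3LYP-D3(BJ)/def2-SVP to M06-2X/6-31G(d)//B3LYP-D3(BJ)/def2-SVP the barrier, counted from the reactant at its lowest located minimum, rises by 6.6 kcal/mol; both barriers are in electronic energy in the gas phase. The remaining single point carries a third functional: from B3LYP-D3(BJ)/def2-SVP to ωB97M-V/def2-TZVP//B3LYP-D3(BJ)/def2-SVP the barrier, counted from the reactant at its lowest located minimum, rises by 8.3 kcal/mol; both barriers are in electronic energy in the gas phase.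

Now the heights themselves. Level after level on the same structures (the saddle point and the minima on both sides, from B3LYP-D3(BJ)/def2-SVP), the barrier in electronic energy above the reactant at its lowest located minimum in the gas phase reads 23.4 kcal/mol at B3LYP-D3(BJ)/def2-SVP, 21.2 kcal/mol at B3LYP-D3(BJ)/def2-TZVP, 28.4 kcal/mol at M06-2X/6-311+G(d,p), 30.0 kcal/mol at M06-2X/6-31G(d) and 31.7 kcal/mol at ωB97M-V/def2-TZVP.

The reaction energies come next, in the same order of levels. Loss of the alkene and benzene from `N#Cc1cccc([C@H]2C[C@H]3C=C[C@@H]2C=C3)c1` carries a reaction energy of -8.0 kcal/mol in electronic energy between the separate, relaxed molecules of the two sides at B3LYP-D3(BJ)/def2-SVP in the gas phase. Beside it stands a reaction energy of -13.8 kcal/mol in electronic energy between the separate, relaxed molecules of the two sides at B3LYP-D3(BJ)/def2-TZVP//B3LYP-D3(BJ)/def2-SVP in the gas phase. The second functional brings a reaction energy of -3.7 kcal/mol in electronic energy between the separate, relaxed molecules of the two sides at M06-2X/6-311+G(d,p)//B3LYP-D3(BJ)/def2-SVP in the gas phase, and then a reaction energy of -1.3 kcal/mol in electronic energy between the separate, relaxed molecules of the two sides at M06-2X/6-31G(d)//B3LYP-D3(BJ)/def2-SVP in the gas phase. The third functional closes the series with a reaction energy of -2.4 kcal/mol in electronic energy between the separate, relaxed molecules of the two sides at ωB97M-V/def2-TZVP//B3LYP-D3(BJ)/def2-SVP in the gas phase.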